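`C[Se@@:4](=[O:9])[C:2](C)(C)[CH2:1]CC(F)F`

Which groups stand at the reacting atoms? Selenium, Se4, carries a methyl group and the oxygen O9, and it sits on C2. C2 bears two methyl groups. Its neighbour C1 bears H1, a second hydrogen and a chain that runs through a methylene group to a difluoromethyl group.

What happens to these atoms? The reaction as drawn is `C[Se@@:4](=[O:9])[C:2](C)(C)[CH2:1]CC(F)F>>C[Se:4][OH:9].C[C:2](C)=[CH:1]CC(F)F`. H1 passes from carbon to oxygen: the H1-O9 bond forms and the H1-C1 bond breaks. The C2-Se4 bond breaks in the same step, C1-C2 rises to a double bond, and Se4-O9 drops to a single bond.

The step drawn here, read from left to right, is a selenoxide syn elimination.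

What might one expect from these structures alone? The forecaster reasoned that a hydrogen taken from C1 should cost less than one taken from a terminal methyl group. It expected the new alkene to gain stabilisation from its three substituents. The forecaster judged the difluoromethyl group to have a small net effect on the barrier. It expected the step to release energy in electronic terms. The forecaster reasoned that a carbon-carbon pi bond would replace a weak carbon-selenium sigma bond.

How high is the barrier, then? Unless something else is named, an energy here is an electronic energy at ωB97M-V/def2-TZVP on geometries from B3LYP-D3(BJ)/def2-SVP in the gas phase and a barrier is counted from the reactant at its lowest located minimum. The calculation gives a 23.7 kcal/mol barrier in electronic energy above the reactant at its lowest located minimum at ωB97M-V/def2-TZVP//B3LYP-D3(BJ)/def2-SVP in the gas phase.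

The blind forecast of 20.0 kcal/mol for the barrier in electronic energy above the reactant at its lowest located minimum at ωB97M-V/def2-TZVP//B3LYP-D3(BJ)/def2-SVP in the gas phase came out 3.7 kcal/mol too low.

What becomes of this figure in other kinds of energy? With vibrations counted, the first stop is a 19.9 kcal/mol barrier in electronic energy with zero-point energy above the reactant at its lowest located minimum at ωB97M-V/def2-TZVP//B3LYP-D3(BJ)/def2-SVP in the gas phase. Enthalpy brings a 20.0 kcal/mol barrier in enthalpy above the reactant at its lowest located minimum at ωB97M-V/def2-TZVP//B3LYP-D3(BJ)/def2-SVP in the gas phase.

The free energy of activation is the free energy of the saddle point minus that of the reactant. With harmonic modes it comes out as a 19.1 kcal/mol barrier in free energy (harmonic, 1 atm) above the reactant at its lowest located minimum at ωB97M-V/def2-TZVP//B3LYP-D3(BJ)/def2-SVP in the gas phase. The treatment of the low modes yields a 19.4 kcal/mol barrier in free energy (low modes after Grimme, 1 atm) above the reactant at its lowest located minimum at ωB97M-V/def2-TZVP//B3LYP-D3(BJ)/def2-SVP in the gas phase.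

And the standard state? The molar standard state yields a 19.1 kcal/mol barrier in free energy (harmonic, 1 M) above the reactant at its lowest located minimum at ωB97M-V/def2-TZVP//B3LYP-D3(BJ)/def2-SVP in the gas phase. For the other treatment of the low modes, the same change yields a 19.4 kcal/mol barrier in free energy (low modes after Grimme, 1 M) above the reactant at its lowest located minimum at ωB97M-V/def2-TZVP//B3LYP-D3(BJ)/def2-SVP in the gas phase.

From where else can the count begin? The path itself carries a 23.7 kcal/mol barrier in electronic energy above the minimum at the reactant end of the path at ωB97M-V/def2-TZVP//B3LYP-D3(BJ)/def2-SVP in the gas phase.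

Where does the step lead? It ends with a reaction energy that comes to -7.1 kcal/mol in electronic energy between the minima at the two ends of the path at ωB97M-V/def2-TZVP//B3LYP-D3(BJ)/def2-SVP in the gas phase. The same two ends show a reaction energy that comes to -10.6 kcal/mol in electronic energy between the minima at the two ends of the path at B3LYP-D3(BJ)/def2-SVP in the gas phase. The separated species give a reaction energy that comes to -0.2 kcal/mol in electronic energy between the separate, relaxed molecules of the two sides at ωB97M-V/def2-TZVP//B3LYP-D3(BJ)/def2-SVP in the gas phase.

The blind forecast of -10.0 kcal/mol for the reaction energy in electronic energy between the separate, relaxed molecules of the two sides at ωB97M-V/def2-TZVP//B3LYP-D3(BJ)/def2-SVP in the gas phase came out 9.8 kcal/mol too low.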